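`C[C:9](=[CH2:2])/[C:6](N)=[NH+:7]\[CH2-:1]`

The bonds of this step change within a ring of five atoms: C1, N7, C6, C9 and C2. In the reactant `C[C:9](=[CH2:2])/[C:6](N)=[NH+:7]\[CH2-:1]` these atoms form an open chain. C1 is a terminal methylene carbon that carries a formal negative charge, and it is bonded to N7, which carries a formal positive charge and one hydrogen. N7 is drawn with a double bond to C6, and C6 also holds an amino group. C6 is joined by a single bond to C9, which bears a methyl group and is drawn with a double bond to the terminal methylene carbon C2. The two ends of the chain, C1 and C2, are unconnected.

In the product `C[C:9]1=[C:6](N)[NH:7][CH2:1][CH2:2]1` the chain has become a five-membered ring and the formal charges are gone. C1-C2 forms, and it is the only bond that is new as drawn. C2-C9 drops to a single bond, and so does C6-N7. C6-C9 rises to a double bond, so the ring alkene of the product lies between the carbon with the amino group and the carbon with the methyl group. The whole change reads `C[C:9](=[CH2:2])/[C:6](N)=[NH+:7]\[CH2-:1]>>C[C:9]1=[C:6](N)[NH:7][CH2:1][CH2:2]1`.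

The drawn structures leave several things open. How high is the barrier to ring closure? Where on the path does the transition state lie? Do the bonds change in one stage or in several? How long is C1-C2 at given points between the two ends?

Two conventions are needed to follow the path. On bonding, by bond order is meant the Wiberg bond order in the IAO basis, by charge the IAO charge. On energies, unless something else is named, an energy here is an electronic energy at B3LYP-D3(BJ)/def2-SVP in the gas phase, and a barrier is counted from the minimum at the reactant end of the path.

The quantity to watch throughout is the separation of the two methylene carbons, the only pair of atoms that goes from unbonded to bonded. On the reactant side of the summit, the calculation gives the following position for them: 26% into the stretch of the path in which the bonds change, the electronic energy at B3LYP-D3(BJ)/def2-SVP in the gas phase stands at 11.3 kcal/mol above the minimum at the reactant end of the path; C1-C2 is 2.61 Å long (bond order 0.34).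

The next thing to locate is the summit itself. According to the calculation, the transition state comes at 36% of the stretch of the path in which the bonds change. As for the character of that point, judged by how far the bond changes have come, the transition state is early. For the height of the summit the calculation gives a 12.0 kcal/mol barrier in electronic energy above the minimum at the reactant end of the path at B3LYP-D3(BJ)/def2-SVP in the gas phase. A single-point energy on the same geometries gives a 10.0 kcal/mol barrier in electronic energy above the minimum at the reactant end of the path at ωB97M-V/def2-TZVP//B3LYP-D3(BJ)/def2-SVP in the gas phase.

The question of sequence concerns the four bonds of the ring that change. The calculation finds that along the path the bonds change in one stage. For the new bond in particular, C1-C2 is half changed at 50% of the stretch of the path in which the bonds change.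

What remains is the product end of the path, where the ring carbons C1 and C2 are to be compared with the single bond drawn between them in the product. There the calculation places the system as follows: 99% into the stretch of the path in which the bonds change, the electronic energy at B3LYP-D3(BJ)/def2-SVP in the gas phase stands at -29.0 kcal/mol above the minimum at the reactant end of the path; C1-C2 is 1.70 Å long (bond order 0.96).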